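In `CC(C)(C)[N+:9](=[CH2:6])[O-:3].C[C:2]#[CH:4]>>CC(C)(C)[N:9]1[CH2:6][CH:4]=[C:2](C)[O:3]1` two bonds have to be made, C6-C4 and O3-C2, and none has to be broken outright.

As drawn, from left to right, this step is a 1,3-dipolar cycloaddition of a nitrone to an alkyne.

What are the two molecules? `[CH2:6]=[N+:9]([O-:3])C(C)(C)C` is the nitrone: N9 bears a formal positive charge, a double bond to the methylene carbon C6, a single bond to O3, which holds the formal negative charge, and a carbon that carries three methyl groups. `[CH:4]#[C:2]C` is the alkyne, propyne, with a triple bond between C2 and C4.

Which end of the alkyne meets which end of the nitrone? C4, the partner of C6, bears a hydrogen; C2, the partner of O3, bears the methyl group.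

What becomes of the multiple bonds? C6-N9 drops to a single bond, and C4-C2 drops to a double bond.

What stands at the end? `C[C:2]1=[CH:4][CH2:6][N:9](C(C)(C)C)[O:3]1` is a five-membered ring of N9, C6, C4, C2 and O3, with no formal charge on N9 or O3.

The geometries are those optimised in the gas phase, and a solvent model enters by single-point energies on them; all barriers rest on electronic energies from B3LYP-D3(BJ)/def2-SVP; the zero of every barrier is the separated molecules. This step's barrier is 8.5 kcal/mol in the gas phase and 12.3 kcal/mol in a conductor-like polarizable continuum model of acetonitrile, a shift of +3.8 kcal/mol with the change of medium. Taking the 473 counted steps of the class together, the shifts centre on a median of +3.8 kcal/mol, with eight of ten inside +2.3 kcal/mol to +5.1 kcal/mol; this step belongs to those counted and lies within that span. As for a further step of this class, the estimate of the barrier in the conductor-like model of acetonitrile is the value in the gas phase plus 3.8 kcal/mol; that estimate has a margin of 1.5 kcal/mol (so far does the span reach from its median); the margin takes up the spread of the shift: how near a continuum model comes to a real solvent is another matter. Put to this step, the rule gives 8.5 kcal/mol plus 3.8 kcal/mol, or 12.3 kcal/mol: to the tenth the barrier computed in the conductor-like model of acetonitrile; with nothing added the gap would be 3.8 kcal/mol.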